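`N#Cc1ccc([N:4]=[N+:8]=[N-:7])cc1.C[CH:6]=[CH2:1]>>C[C@H:6]1[N:7]=[N:8][N:4](c2ccc(C#N)cc2)[CH2:1]1`

`N#Cc1ccc([N:4]=[N+:8]=[N-:7])cc1.O=C[CH:6]=[CH2:1]>>N#Cc1ccc([N:4]2[N:8]=[N:7][C@@H:6](C=O)[CH2:1]2)cc1`

Each of the two reactions drawn here, read from left to right, is a 1,3-dipolar cycloaddition of an azide to an alkene.

The single change between the two structures: a methyl group on C6 in the methyl member, a formyl group on C6 in the formyl member. Everything else is shared. The azide is the same molecule in both: a benzene ring with a cyano group on one carbon and the azide chain on the opposite carbon, attached through N4 and running N4, N8, N7. As drawn, N8 has the formal plus charge and N7 the formal minus. The second molecule is a terminal alkene: propene in the methyl member, propenal in the formyl member. C1 is its methylene end, and C6 is the alkene carbon that bears the group.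

Bond changes, told once for both: two bonds form, N4-C1 and N7-C6. No bond breaks outright as drawn. C1-C6 drops to a single bond, and N4-N8 drops to a single bond. N7 and N8 are joined by a double bond in the drawing on both sides, and the product has no formal charges.

Position of the group: directly on a reacting atom, C6, one end of the new bond N7-C6. The group's own atoms take no part in the drawn bond changes.

Products: each is a triazoline, a five-membered ring of N4, N8, N7, C6 and C1. The cyanophenyl group stays on N4, C1 is a ring methylene, and C6 holds a hydrogen and the methyl or formyl group.

Both members' barriers are counted from the separated molecules; a gap is called only where it is larger than 1.0 kcal/mol; all barriers here come from one level, B3LYP-D3(BJ)/def2-SVP, in the gas phase; the geometries come from B3LYP-D3(BJ)/def2-SVP for both kinds of energy, the harmonic frequencies from the same level; for the free energies every molecule counts as an ideal gas at 1 atm and 298.15 K; two freely moving molecules have become one body at the saddle point, which trades translation and rotation for vibration, and the free energy counts this trade where the electronic energy does not.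

In electronic energy the calculation gives 13.1 kcal/mol for the methyl member and 10.9 kcal/mol for the formyl member; the formyl member's is the lower by 2.2 kcal/mol.

In free energy, the methyl member has a barrier of 26.1 kcal/mol and the formyl member one of 24.2 kcal/mol, a gap of 1.9 kcal/mol with the formyl member as the lower.

The barriers move by +13.0 kcal/mol for the methyl member and by +13.3 kcal/mol for the formyl member between electronic energy and free energy; the gap, the formyl member's barrier less the methyl member's, goes from -2.2 kcal/mol to -1.9 kcal/mol: a move of 0.3 kcal/mol.

Among 490 counted pairs that 505 reactions of the class form, the same change of the kind of energy moves a barrier by 13.8 kcal/mol in the median and a pair's gap by 0.5 kcal/mol, sizes without sign; eight of ten gaps move by 1.0 kcal/mol or less; of the 278 pairs whose gap is called in electronic energy, the order is kept in free energy by 222, turned round by none and too close to call for 56; the count holds this pair too.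

Where a further pair of the class comes in, take the gap in electronic energy as the estimate of the gap in free energy, usually to within 1.0 kcal/mol; a single barrier is another matter: its median move, 13.8 kcal/mol, is at least twice the gap's, 0.5 kcal/mol; the 1.0 kcal/mol comes from the spread of the gaps' moves and holds nothing of the error of the harmonic treatment.

Worked on this pair: a move of 0.3 kcal/mol, within the 1.0 kcal/mol that eight of ten keep; the pair's order holds: the formyl member has the lower barrier in electronic energy and in free energy.

How often such an estimate holds was counted on some computed cases of the class; for further cases it may hold less often.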